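I look at the bonds in this drawing: `[CH:2](=[CH2:3])COc1c(cc(c[c:7]1)C)C[C@@H]1[C@]2(CCCC(C)(C)[C@@H]2CC[C@]1(O)C)C>>C([C@H]1[C@](C)(O)CC[C@@H]2[C@@]1(CCCC2(C)C)C)c1c2[c:7](cc(c1)C)[CH2:3][CH:2]CO2`. C3-C7 forms. C3-C2 turns into a single bond. No drawn bond breaks. I commit to that reading and go on to the atoms. C7 is a ring carbon that carries the radical in the reactant. C3 is the terminal methylene of the allyl group, and C2 is the inner carbon of that group. In the product the radical sits on C2. The allyl group hangs on an oxygen, and that oxygen stands on the ring carbon next to C7. What happens here is a closure of a six-membered ring by an aryl radical onto an allyl group. Now the neighbours. The ring carbon on the other side of the oxygen-bearing carbon carries a methylene, and that methylene links to a fused bicyclic unit with a tertiary alcohol. A methyl group stands opposite the oxygen on the aromatic ring. So I have my questions. How close are C3 and C7 at the transition state? How much has C3-C2 stretched there? What is the barrier? Where does the step finish? I take the geometry now. The transition state shows a C3-C7 length of 2.31 Å at the saddle and C3-C2 measuring 1.34 Å at the saddle. Beside that I set C3-C2 measuring 1.32 Å at the path's reactant end and C3-C2 measuring 1.48 Å at the product end. For the forming bond I add C3-C7 measuring 1.51 Å at the product end. Now for the energies: the measure is gas-phase free energy (298 K, 1 atm, low modes treated after Grimme), from the path's first minimum. The origin of the energies and coordinates is OrbMol v2, a neural network potential. For the height, I write down an 8.1 kcal/mol barrier. For the balance of the step, I write down a reaction energy of -36.9 kcal/mol between the two end minima. The barrier belongs to a single initial conformer. The potential imitates ωB97M-V with def2-TZVPD.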